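Look first at which groups stand on the reacting atoms in this reaction: `Cl[C:8]#[N+:7][N-:9]c1ccccc1.Fc1c(F)c(F)c([C:6]#[CH:3])c(F)c1F>>Fc1c(F)c(F)c(-[c:6]2[n:9](-c3ccccc3)[n:7][c:8](Cl)[cH:3]2)c(F)c1F`.

The step drawn here, read from left to right, is a 1,3-dipolar cycloaddition of a nitrile imine to an alkyne.

What do you find on the left? The first molecule has a chain of three atoms, C8, N7 and N9. C8 carries a chlorine atom and is joined to N7 by a triple bond. N9 carries an unsubstituted phenyl ring, and N7, between the two, has no group of its own. The drawing gives N7 a positive formal charge and N9 a negative one.

And the partner? It is an alkyne with a triple bond between C3 and C6. C3 carries one hydrogen atom. C6 carries a benzene ring with fluorine on all five of its remaining positions, which you can call the pentafluorophenyl group.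

What stands on the right? You have one molecule, with no formal charges. Two bonds form. C8-C3 joins the carbon bearing chlorine to the carbon bearing hydrogen, and N9-C6 joins the nitrogen bearing phenyl to the carbon bearing the pentafluorophenyl group. These give a new five-membered aromatic ring, which runs C6, N9, N7, C8, C3, with its two nitrogen atoms adjacent.

Which bonds are gone? You will find none that breaks in the drawing. C3-C6 and C8-N7, each a triple bond on the left, are both drawn as ring bonds on the right.

Electronic energies in the gas phase are used throughout; one set of geometries, optimised at B3LYP-D3(BJ)/def2-SVP, serves both levels; each reaction energy is taken between the separate, relaxed molecules of the two sides.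

This step's reaction energy reads -111.0 kcal/mol at M06-2X/def2-TZVP and -116.6 kcal/mol at ωB97M-V/def2-TZVP: a shift of -5.6 kcal/mol.

In this class, with 384 steps counted, the shift has its median at -4.0 kcal/mol; -5.1 kcal/mol to -3.1 kcal/mol holds eight of ten; this step, one of those counted, lies under that span.

For a further step of this class, take 4.0 kcal/mol off the value at M06-2X/def2-TZVP, and the result estimates its reaction energy at ωB97M-V/def2-TZVP; the margin is 1.1 kcal/mol (how far the span above reaches from its median); the margin is on the shift between the two levels alone, not on how accurate either level is.

This step by the rule: -111.0 kcal/mol less 4.0 kcal/mol comes to -115.0 kcal/mol; at ωB97M-V/def2-TZVP the calculation gives -116.6 kcal/mol, a gap of 1.6 kcal/mol, outside the margin.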